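Two bonds have to be made and two have to be broken in `C[S:9]C1CC1.Fc1cc(F)cc([C:3](=[O:4])[O:8][OH:6])c1>>C[S@@:9](C1CC1)=[O:6].Fc1cc(F)cc([C:3]([OH:4])=[O:8])c1`: S9-O6 forms and H6-O4 forms, while O6-H6 breaks and O6-O8 breaks. Two further bonds change their order, and both stand at C3.

What stands on the left of the arrow? S9 is a sulfide sulfur with two carbon neighbours, a methyl group and a cyclopropyl group, whose ring has three members. Its partner is a peroxy acid: C3 carries the doubly bonded O4 and the singly bonded O8, O8 is joined to O6, and O6 carries H6. C3 also stands on a benzene ring with two fluorine atoms, each meta to the ring carbon that bears C3. None of the bonds of either ring, of the methyl group or of the fluorine atoms changes in this step.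

What has become of these atoms on the right? O6 now stands on S9, drawn with a double bond, and the sulfide has become a sulfoxide. S9 is a stereocentre there, drawn as one of its two mirror forms. The former H6 now stands on O4. C3-O4 drops to a single bond, and O8-C3 rises to a double bond. The peroxy acid has become a carboxylic acid that keeps its fluorinated ring.

Where do the changes meet? O6 is an atom of three of the four bonds that form or break: it takes up S9 and gives up both H6 and O8. C3 keeps both of its oxygen atoms, and O4 and O8 trade their roles at it. All of this belongs to the same step, which runs through one saddle point.

How high is the barrier of this step?

No structure was relaxed in a solvent: each number there rests on single points at the gas-phase geometries and is set against the gas phase; energies are electronic, at B3LYP-D3(BJ)/def2-SVP, the barrier counted from the complex of the two partners; 0.5 kcal/mol or less counts as about the same.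

For this step, the calculation gives a barrier of 10.0 kcal/mol in the gas phase.

For acetonitrile, the conductor-like model lowers the barrier by 2.0 kcal/mol; SMD lowers it by 1.1 kcal/mol.

For toluene, the conductor-like model lowers the barrier by 1.1 kcal/mol; SMD lowers it by 0.6 kcal/mol.

In the conductor-like model the barrier comes out 0.9 kcal/mol lower in acetonitrile than in toluene.

Charges are IAO charges.

The named atoms are the sulfur S9, the peroxide oxygens O6 and O8, the carbon C3, the carbonyl oxygen O4 and the hydrogen H6 as drawn: S9-O6 forms, H6-O4 forms, O6-H6 breaks, O6-O8 breaks, O8-C3 rises to a double bond and C3-O4 drops to a single bond.

At the transition state the named atoms bear 0.57 e more charge, signs aside, than at the reactant end of the path.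

In every 100 steps computed alike whose named atoms bear over 0.10 e more charge, signs aside, at the transition state, acetonitrile in the conductor-like model lowers the barrier in 62, raises it in 17 and leaves it about the same in 21: this step belongs to the 62 with the lower barrier; in SMD acetonitrile lowers this step's barrier.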